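In `CC(=O)/[CH:1]=[CH:8]/[CH2:7][SiH3:5]>>CC(=O)[C@H:1]([CH:8]=[CH2:7])[SiH3:5]`, Si5-C1 forms. Si5-C7 breaks. As drawn, from left to right, this step is a 1,3-silyl shift of an allylsilane. Reading the drawing, the silyl group sits on C7, the methylene end of the chain, and has to reach C1, the carbon that carries the ketone carbonyl, with C8 lying between them. C8-C1 drops to a single bond and C7-C8 rises to a double bond.

For anyone planning around this molecule, the questions are plain. How stretched are the two silicon bonds at the top of the climb? Does silicon let go of its old carbon before it grips the new one, or do the two go hand in hand? Does charge shift on the two end carbons on the way? And what does the trip cost?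

The optimised structure has 2.36 Å for Si5-C1 and 2.43 Å for Si5-C7 at the transition state. For scale, the path begins with an Si5-C7 distance of 1.91 Å at the reactant end of the path and finishes with an Si5-C1 distance of 1.92 Å at the product end of the path.

By bond order is meant the Wiberg bond order in the IAO basis, by charge the IAO charge, at B3LYP-D3(BJ)/def2-SVP. How far has each bond got at the saddle point? Si5-C7 has made 78% of its change in bond order at the transition state, and Si5-C1 has made 25% of its change in bond order. Along the path Si5-C7 changes before Si5-C1. The two forming and breaking bonds have made 51% of their change in bond order on average at the transition state, and this is a central transition state. The path runs in one stage.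

Now the charges. The carbon that silicon leaves carries -0.51 e on C7 at the reactant end of the path, beside -0.36 e on C7 at the transition state. The carbon it is heading for carries -0.23 e on C1 at the reactant end of the path, beside -0.34 e on C1 at the transition state.

Now the cost. Energies are given in free energy (harmonic, 1 atm) at ωB97M-V/def2-TZVP//B3LYP-D3(BJ)/def2-SVP in the gas phase, unless something else is named, and a barrier is counted from the reactant at its lowest located minimum. The climb comes out as a barrier in free energy (harmonic, 1 atm) above the reactant at its lowest located minimum at ωB97M-V/def2-TZVP//B3LYP-D3(BJ)/def2-SVP in the gas phase that comes to 41.9 kcal/mol. What does a solvent do to that climb? Going from the gas phase to the SMD (solvation model based on density) continuum model of acetonitrile at B3LYP-D3(BJ)/def2-SVP, in electronic energy, moves the barrier, counted from the reactant at its lowest located minimum, by 0.0 kcal/mol, which counts as about the same. Where does the step end? The step closes with a reaction energy of 3.0 kcal/mol in free energy (harmonic, 1 atm) between the separate, relaxed molecules of the two sides at ωB97M-V/def2-TZVP//B3LYP-D3(BJ)/def2-SVP in the gas phase.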